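`[CH:9]#[N+:1][NH-:6].COC(OC)[CH:7]=[CH2:5]`

Two bonds have to be made in this step: C9-C5 forms and N6-C7 forms. No bond is broken outright. The partners are `[CH:9]#[N+:1][NH-:6]`, a chain of three heavy atoms with a formal positive charge on N1 and a formal negative charge on N6, and `COC(OC)[CH:7]=[CH2:5]`, an alkene whose inner carbon C7 carries the dimethoxymethyl group. As drawn, C5-C7 drops to a single bond and C9-N1, a triple bond in the reactant, becomes the double bond of the product `COC(OC)[C@H:7]1[NH:6][N:1]=[CH:9][CH2:5]1`. The reacting atoms C9, N1, N6, C7 and C5 form a ring of five atoms at the transition state, and the same five atoms make up the ring of the product.

The structures fix the connectivity and leave the energetics open. How high is the saddle point? From which starting point is its height counted? How does the figure depend on the level applied to the same geometries, and on a surrounding medium?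

A convention is needed before any figure is quoted: the level is ωB97M-V/def2-TZVP//B3LYP-D3(BJ)/def2-SVP in the gas phase and the energies are given in electronic energy, unless something else is named; a barrier is counted from the separated molecules. Under it the calculation finds a barrier in electronic energy above the separated molecules at ωB97M-V/def2-TZVP//B3LYP-D3(BJ)/def2-SVP in the gas phase that comes to 5.8 kcal/mol.

The starting point of the count comes next. Two molecules that meet offer a second place from which to count. Taken from there, the same saddle point has a barrier in electronic energy above the complex of the two partners at ωB97M-V/def2-TZVP//B3LYP-D3(BJ)/def2-SVP in the gas phase that comes to 11.8 kcal/mol. For the level of the geometry optimisation the distance between the two zeros is available directly: counted from the complex of the two partners the barrier in electronic energy at B3LYP-D3(BJ)/def2-SVP in the gas phase is 9.2 kcal/mol higher than counted from the separated molecules. One caution: in a basis of this size each partner borrows the other's basis functions once the two are close, which lowers the complex and the transition state by a few kcal/mol against the separated molecules (basis-set superposition).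

The level of theory is the second variable. Keeping the structures of the saddle point and of the minima on both sides as B3LYP-D3(BJ)/def2-SVP gave them, the barrier in electronic energy above the separated molecules in the gas phase is 1.8 kcal/mol at B3LYP-D3(BJ)/def2-SVP, 1.2 kcal/mol at PBE0-D3(BJ)/def2-SVP, 3.8 kcal/mol at PBE0-D3(BJ)/def2-TZVP, 4.6 kcal/mol at ωB97X-D/def2-SVP and 5.8 kcal/mol at ωB97M-V/def2-TZVP. Each shift can be stated against the geometry's own level. In electronic energy in the gas phase, the change from B3LYP-D3(BJ)/def2-SVP to PBE0-D3(BJ)/def2-SVP//B3LYP-D3(BJ)/def2-SVP moves the barrier, counted from the separated molecules, by 0.6 kcal/mol, which counts as about the same. In electronic energy in the gas phase, the change from B3LYP-D3(BJ)/def2-SVP to PBE0-D3(BJ)/def2-TZVP//B3LYP-D3(BJ)/def2-SVP raises the barrier, counted from the separated molecules, by 2.0 kcal/mol. In electronic energy in the gas phase, the change from B3LYP-D3(BJ)/def2-SVP to ωB97X-D/def2-SVP//B3LYP-D3(BJ)/def2-SVP raises the barrier, counted from the separated molecules, by 2.8 kcal/mol.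

The medium is the remaining variable, treated with two continuum models for each of two solvents. For toluene, going from the gas phase to a conductor-like polarizable continuum model of toluene at B3LYP-D3(BJ)/def2-SVP, in electronic energy, raises the barrier, counted from the separated molecules, by 1.6 kcal/mol. With the other model, going from the gas phase to the SMD (solvation model based on density) continuum model of toluene at B3LYP-D3(BJ)/def2-SVP, in electronic energy, moves the barrier, counted from the separated molecules, by 0.6 kcal/mol, which counts as about the same. For acetonitrile, going from the gas phase to a conductor-like polarizable continuum model of acetonitrile at B3LYP-D3(BJ)/def2-SVP, in electronic energy, raises the barrier, counted from the separated molecules, by 2.8 kcal/mol. Finally, going from the gas phase to the SMD (solvation model based on density) continuum model of acetonitrile at B3LYP-D3(BJ)/def2-SVP, in electronic energy, raises the barrier, counted from the separated molecules, by 1.8 kcal/mol.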